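Two bonds have to be made in `[CH:2]#[N+:8][NH-:7].C/[CH:9]=[CH:1]\C#N>>C[C@@H:9]1[NH:7][N:8]=[CH:2][C@@H:1]1C#N`: C2-C1 and N7-C9. Nothing has to break outright: C2-N8 drops to a double bond and C1-C9 drops to a single bond, while N8-N7 is drawn as a single bond on both sides. The partner `[CH:2]#[N+:8][NH-:7]` is a chain of three heavy atoms: C2 carries one hydrogen and is triply bonded to N8, N8 bears a formal positive charge, and N7 carries one hydrogen and a formal negative charge. The partner `C/[CH:9]=[CH:1]\C#N` is an alkene: C9 carries the methyl group, C1 carries the cyano group, and as drawn these two groups stand on the same side of the double bond. Each end of the chain meets one end of that double bond, C2 at C1 and N7 at C9. So the carbon with the cyano group ends up next to C2, and the carbon with the methyl group ends up next to N7. The product `C[C@@H:9]1[NH:7][N:8]=[CH:2][C@@H:1]1C#N` is a ring that runs from C1 through C2, N8, N7 and C9 back to C1. It bears no formal charge; N7 and C2 each keep their hydrogen, and C2 stands in a double bond to N8. C1 and C9 are stereocentres as drawn, and the cyano and methyl groups stay on their carbons. At the saddle point the reacting atoms form a ring of five atoms. All of these changes belong to one step, so a single saddle point stands between the two partners and the product. How high is that saddle point? Each number in a solvent rests on single points at the gas-phase geometries, in electronic energy at B3LYP-D3(BJ)/def2-SVP, and is set against the gas phase; the barrier is counted from the complex of the two partners; up to 0.5 kcal/mol counts as about the same. The calculation finds a barrier of 12.7 kcal/mol in the gas phase. In acetonitrile the conductor-like model lowers the barrier by 2.3 kcal/mol and SMD lowers it by 2.1 kcal/mol. In toluene the conductor-like model lowers the barrier by 1.2 kcal/mol and SMD lowers it by 0.8 kcal/mol. Acetonitrile leaves the barrier 1.1 kcal/mol below where toluene leaves it, both in the conductor-like model. By charge is meant the IAO charge. The labelled atoms are C1 and C9 of the alkene and C2, N8 and N7 of the chain, and at them C2-C1 and N7-C9 form, C2-N8 drops to a double bond and C1-C9 drops to a single bond. Signs aside, the labelled atoms bear 0.23 e less charge at the transition state than at the reactant end of the path. In every 100 steps computed alike whose labelled atoms bear over 0.10 e less charge, signs aside, at the transition state, acetonitrile in the conductor-like model lowers the barrier in 31, raises it in 33 and leaves it about the same in 36: this step belongs to the 31 with the lower barrier; in SMD acetonitrile lowers this step's barrier.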